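`F[C:2]([CH:4]=[CH2:6])=[CH2:5].c1csc([CH:3]=[O:8])c1`

Notes to self, substituents come first. Fluorine sits on C2, an inner carbon of the diene `[CH2:6]=[CH:4][C:2](=[CH2:5])F`, and C2 is bonded to both C5 and C4. The other inner carbon, C4, carries one hydrogen, and C5 and C6 are the two methylene ends. The other reactant, `[O:8]=[CH:3]c1cccs1`, is an aldehyde: C3 carries one hydrogen, the doubly bonded O8 and a thiophene ring, attached through the ring carbon next to sulfur. The step as drawn is `F[C:2]([CH:4]=[CH2:6])=[CH2:5].c1csc([CH:3]=[O:8])c1>>F[C:2]1=[CH:4][CH2:6][O:8][C@@H:3](c2cccs2)[CH2:5]1`. As drawn, from left to right, this step is a hetero-Diels-Alder reaction of a diene with a heterodienophile.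

The product `F[C:2]1=[CH:4][CH2:6][O:8][C@@H:3](c2cccs2)[CH2:5]1` is a six-membered ring holding O8 and five carbons. Two bonds form. C5-C3 joins the methylene end next to the fluorine-bearing carbon to the aldehyde carbon, and C6-O8 joins the other methylene end to the aldehyde oxygen. C5-C2 drops to a single bond, C4-C6 drops to a single bond, and C3-O8 drops to a single bond. C2-C4 rises to a double bond, which carries fluorine at C2 and one hydrogen at C4. C3 is drawn as a stereocentre, and its four neighbours are O8, C5, hydrogen and the thiophene ring.

Reaction energies are differences between the separate, relaxed molecules of the two sides; the geometries come from B3LYP-D3(BJ)/def2-SVP and stay the same at both levels; electronic energies in the gas phase are used throughout. This step's reaction energy reads -20.5 kcal/mol at B3LYP-D3(BJ)/def2-SVP and -14.1 kcal/mol at B3LYP-D3(BJ)/def2-TZVP; the shift is +6.4 kcal/mol. Over 648 counted steps of this class, the shift has its median at +6.6 kcal/mol; +4.2 kcal/mol to +7.8 kcal/mol holds eight of ten; this step is among those counted and lies inside that span. With a further step of this class in hand, add 6.6 kcal/mol to its reaction energy at B3LYP-D3(BJ)/def2-SVP to estimate the one at B3LYP-D3(BJ)/def2-TZVP, with a margin of 2.4 kcal/mol, that span's farthest reach from its median; the margin is on the shift between the two levels alone, not on how accurate either level is. Applied to this step, the rule turns -20.5 kcal/mol into -13.9 kcal/mol (plus 6.6 kcal/mol); the calculation at B3LYP-D3(BJ)/def2-TZVP has -14.1 kcal/mol, a gap of 0.2 kcal/mol, inside the margin. This step's reaction energy is better taken from ωB97M-V/def2-TZVP, which on the same geometries gives -22.8 kcal/mol.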